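The bonds to be made and broken come straight from the drawing, `C=C[CH:7]=[O:6].C[CH2:2][C:1](=O)O>>C=C[CH:7]([O:6][C:1](=O)O)[CH2:2]C`: C2-C7 forms, C1-O6 forms and C2-C1 breaks. Two bonds form, one breaks, and beside them C7-O6 drops to a single bond. On the left stand two molecules. In `C=C[CH:7]=[O:6]` C7 is the carbonyl carbon, O6 is its oxygen, and a vinyl group hangs on C7. In `C[CH2:2][C:1](=O)O` C1 is the carbon of the acid group, with a carbonyl oxygen and a hydroxyl group on it, and C2 is the methylene next to C1, carrying a methyl group. I read the drawing as a swap of partners: the acid carbon C1 gives up its carbon neighbour C2 and takes the aldehyde oxygen O6, while C2 goes over to the aldehyde carbon C7. In `C=C[CH:7]([O:6][C:1](=O)O)[CH2:2]C` C7 carries a hydrogen, the vinyl group, the ethyl group built on C2, and O6. O6 links C7 to C1, and C1 keeps its carbonyl oxygen and its hydroxyl group, with O6 in the place of C2. All the atoms of both molecules end up in this one product. At the transition state C1, C2, C7 and O6 make up a ring of four atoms.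

For the numbers below, energies are given in electronic energy at B3LYP-D3(BJ)/def2-SVP in the gas phase, unless something else is named, and a barrier is counted from the complex of the two partners; by bond order is meant the Wiberg bond order in the IAO basis. The bonds to watch along the path are C2-C7, C1-O6 and C2-C1. Along the path the bonds change in one stage. Look at the pair O6 and C1 and the pair C2 and C7: at 2% of the stretch of the path in which the bonds change the electronic energy at B3LYP-D3(BJ)/def2-SVP in the gas phase is 35.7 kcal/mol above the complex of the two partners, with C2-C7 at 2.55 Å (bond order 0.02), C1-O6 at 2.00 Å (0.13), C2-C1 at 1.57 Å (0.94).

Where does the transition state lie? The transition state lies at 46% of the stretch of the path in which the bonds change. How far have the bond changes come there? Judged by how far the bond changes have come at the transition state, 46% on average (under 40% early, over 60% late), the transition state is central; the per cent of the stretch says where it lies on the way, which is another measure. Of the two new bonds, C2-C7 and C1-O6, which has come further there? At the transition state, C2-C7 is less advanced than C1-O6. How high does the transition state stand? The calculation gives an 87.0 kcal/mol barrier in electronic energy above the complex of the two partners at B3LYP-D3(BJ)/def2-SVP in the gas phase. Beside that barrier stands an 88.7 kcal/mol barrier in electronic energy above the complex of the two partners at ωB97M-V/def2-TZVP//B3LYP-D3(BJ)/def2-SVP in the gas phase.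

Turn now to C2-C1 and C2-C7: at 49% of the stretch of the path in which the bonds change the electronic energy at B3LYP-D3(BJ)/def2-SVP in the gas phase is 86.1 kcal/mol above the complex of the two partners, with C2-C7 at 2.26 Å (bond order 0.35), C1-O6 at 1.52 Å (0.70), C2-C1 at 2.00 Å (0.39). At 49% of that stretch the path is not yet at its end: the energy there lies 93.8 kcal/mol above the minimum at the product end of the path. The step comes with a reaction energy of -7.7 kcal/mol in electronic energy between the minima at the two ends of the path at B3LYP-D3(BJ)/def2-SVP in the gas phase.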